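How far along its path does the saddle point of this step lie, and how does that place stand against the reaction energy, inside its class and from class to class?

The answer begins at the reactant end of the path, before any bond has started to change. There the molecule is still a closed ring, and the whole change, with labels on the reacting atoms, is `CO[C:4]1=[C:9](OC)[C@H:7](C(C)C)[C:3]1=O>>CO[C:4](/[C:9](OC)=[CH:7]/C(C)C)=[C:3]=O`. The step drawn here, read from left to right, is an electrocyclic ring opening of a cyclobutenone to a vinylketene.

In the reactant, `CO[C:4]1=[C:9](OC)[C@H:7](C(C)C)[C:3]1=O`, four carbon atoms make up the ring, joined through C3-C4, C4-C9, C9-C7 and C3-C7. C3 is the carbonyl carbon, and its oxygen stands outside the ring on a double bond. C4 is bonded to C3 and bears a methoxy group. C9 bears a second methoxy group, and C4-C9 is the double bond of the ring. C7 is bonded to both C9 and C3, and it bears a hydrogen and an isopropyl group. It is the one stereocentre of the reactant, and it is the ring carbon next to the carbonyl carbon on the side away from C4. The methoxy groups thus sit on the two alkene carbons, and the isopropyl group sits on the saturated carbon.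

The product, `CO[C:4](/[C:9](OC)=[CH:7]/C(C)C)=[C:3]=O`, is an open chain. C3 now stands between its oxygen and C4, with a double bond drawn to each. C4 still bears its methoxy group and is joined to C9 by a single bond. C9 still bears its methoxy group and is joined to C7 by a double bond. C7 carries its hydrogen and its isopropyl group at the end of the chain.

Setting the two structures side by side gives the account of the step. One bond breaks: C3-C7 breaks, and the ring is open. No new bond forms. C3-C4 rises to a double bond. C9-C7 rises to a double bond. C4-C9 drops to a single bond. The bonds to the two methoxy groups, to the isopropyl group and to the carbonyl oxygen stay in place on the atoms that carry them.

How far a bond has come means the share that it has made of its change in Wiberg bond order between the path's two ends; energies are electronic, at B3LYP-D3(BJ)/def2-SVP, in the gas phase, counted from the minimum at the reactant end of the path. 27.6 kcal/mol up to the saddle point, +19.0 kcal/mol from end to end of the path. The saddle point has C3-C7 at 2.24 Å (bond order 0.34). 66%: so far the breaking bond has come at the saddle point; over 632 steps of the class, computed alike, the median is 59%, and the middle eight tenths run from 56% to 63%: this step lies over the upper end of that span. Cut in two at their median reaction energy, -1.5 kcal/mol, these steps part so: the half with the lower reaction energies has its saddle points at a median of 58%, the other half at 60%: in this class the bonds have come less far at the saddle points of the steps with the lower reaction energies; this step is of the half with the higher reaction energies. Its class beside two others computed alike, in the order of their median reaction energies; each gives that median and the median of how far the bonds have come at the saddle points: 196 steps of the kind a retro-Diels-Alder loss of dinitrogen from the bicyclic adduct of an azine and an alkene: -35.2 kcal/mol, 39%; 342 steps of the kind a [2+2] cycloaddition of a ketene with a carbonyl compound to a beta-lactone: -30.7 kcal/mol, 34%; this step's own class, 632 steps: -1.5 kcal/mol, 59%. Within 4 points of the median of this step's class: there lie eight of ten or more of its steps, and so much a next step of the class has to allow for; less far the lower that next step's reaction energy.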